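`COC(=O)c1ccc([S@:7]([CH2:5][CH:2]=[CH2:1])=[O:4])cc1>>COC(=O)c1ccc([S:7][O:4][CH2:1][CH:2]=[CH2:5])cc1`

`c1ccc([S@:7]([CH2:5][CH:2]=[CH2:1])=[O:4])nc1>>c1ccc([S:7][O:4][CH2:1][CH:2]=[CH2:5])nc1`

Read from left to right, both reactions drawn here are of one class: each is a [2,3]-sigmatropic rearrangement of an allylic sulfoxide or selenoxide (the Mislow-Evans type).

The 4-(methoxycarbonyl)phenyl member and the 2-pyridyl member share the same reacting atoms: the sulfoxide sulfur S7, its oxygen O4, and an allyl chain bonded to S7 through the methylene carbon C5, which runs on through C2 to the terminal methylene carbon C1. In each reactant, S7 carries three groups: O4, the allyl chain and a six-membered ring. In both reactions C1-O4 forms and C5-S7 breaks. C2-C5 rises to a double bond, C1-C2 drops to a single bond, and S7-O4 drops to a single bond. At the transition state the reacting atoms form a ring of five atoms. The one group that is changed is the ring on S7, which stands directly on an atom whose bond to C5 breaks. In the 4-(methoxycarbonyl)phenyl member this group is a benzene ring bonded to S7 through one ring carbon, with a methyl ester at the para position, further off from the reacting atoms. In the 2-pyridyl member it is a pyridine ring bonded to S7 through the carbon next to the ring nitrogen. Each product has S7 bonded to its ring and to O4, O4 bonded to C1, and C5 as the terminal methylene carbon of the allyl chain.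

Gaps of 1.0 kcal/mol or less are left uncalled; the kind of energy and the level stay the same throughout: electronic energy, at B3LYP-D3(BJ)/def2-SVP; both media are asked on one set of geometries, optimised in the gas phase; both members' barriers are counted from the reactant at its lowest located minimum. For the 4-(methoxycarbonyl)phenyl member the barrier in the gas phase is 10.9 kcal/mol, for the 2-pyridyl member it is 12.1 kcal/mol, a gap of 1.2 kcal/mol with the 4-(methoxycarbonyl)phenyl member as the lower. In a conductor-like polarizable continuum model of acetonitrile one finds a barrier of 13.5 kcal/mol for the 4-(methoxycarbonyl)phenyl member and of 14.1 kcal/mol for the 2-pyridyl member; with 0.6 kcal/mol between the two, the barriers are too close to call. The barriers move by +2.6 kcal/mol for the 4-(methoxycarbonyl)phenyl member and by +2.0 kcal/mol for the 2-pyridyl member between the gas phase and the conductor-like model of acetonitrile; with its sign, as the 2-pyridyl member's barrier less the 4-(methoxycarbonyl)phenyl member's, the gap reads +1.2 kcal/mol and then +0.6 kcal/mol: a move of 0.6 kcal/mol. Across 156 counted pairs of 125 reactions in this class, a gap moves by 0.5 kcal/mol in the median where a barrier moves by 2.8 kcal/mol (sizes alone), and by 1.2 kcal/mol or less in eight pairs of ten; where the gap is called in the gas phase, in 86 pairs, the order holds in the conductor-like model of acetonitrile in 73, turns in none and is too close to call in 13; the count holds this pair too. As for a further pair of this class, the gap in the conductor-like model of acetonitrile is estimated as the gap in the gas phase, plus or minus 1.2 kcal/mol in eight cases of ten; the barriers themselves move at least twice as far: 2.8 kcal/mol in the median against 0.5 kcal/mol; the 1.2 kcal/mol comes from the spread of the gaps' moves and holds nothing of the error of the continuum model. Here the gap moves by 0.6 kcal/mol and so lies within the 1.2 kcal/mol that eight of ten keep; and the order that is called in the gas phase cannot be called in the conductor-like model of acetonitrile.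

How often such an estimate holds was counted on some computed cases of the class; for further cases it may hold less often.

Outside that comparison, on the same geometries, the more reliable ωB97M-V/def2-TZVP gives gas-phase barriers of 23.9 kcal/mol for the 4-(methoxycarbonyl)phenyl member and 24.8 kcal/mol for the 2-pyridyl member.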